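In `C=CC[N+:6](=[CH2:4])[O-:2]` the nitrogen N6 carries an allyl group and a formal positive charge. It is bonded to the oxygen O2, which bears a formal negative charge, and double-bonded to the methylene carbon C4. In `[CH2:7]=[C:8](C)C(C)=O` the methylene end C7 is double-bonded to C8, and C8 carries a methyl group and an acetyl group. With labels on the reacting atoms, the reaction as drawn is `C=CC[N+:6](=[CH2:4])[O-:2].CC(=O)[C:8](C)=[CH2:7]>>C=CC[N:6]1[CH2:4][C@:8](C)(C(C)=O)[CH2:7][O:2]1`. As drawn, from left to right, this step is a 1,3-dipolar cycloaddition of a nitrone to an alkene.

The labels show which atoms pair up: C4, the carbon end of the nitrone, meets the substituted alkene carbon C8, and O2 meets the methylene end C7. C4-C8 and O2-C7 are the new bonds. C4-N6 drops to a single bond, and C8-C7 drops to a single bond. The double bond of the allyl group stands unchanged in the drawing. The product as drawn holds a five-membered ring of N6, C4, C8, C7 and O2, with the allyl group on N6 and the methyl and acetyl groups on C8. At the saddle point the reacting atoms form a ring of five atoms, and its shape is exo, with acetyl as the reference group, and s-trans.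

The saddle point and the minima on both sides were optimised at B3LYP-D3(BJ)/def2-SVP, and every other level here is a single point on those geometries. The level is B3LYP-D3(BJ)/def2-SVP in the gas phase, the energies are given in electronic energy and a barrier is counted from the separated molecules, unless something else is named. How high does the saddle point lie, and how far does that number differ from level to level? Which way does each single point move the barrier, and by how much?

The first single point changes functional and basis set alike. Set against B3LYP-D3(BJ)/def2-SVP, M06-2X/6-31G(d)//B3LYP-D3(BJ)/def2-SVP moves the barrier, counted from the separated molecules, by 0.8 kcal/mol: the two values count as about the same; both barriers are in electronic energy in the gas phase. Next in line are two levels on the basis set of the optimisation, one functional after another. Set against B3LYP-D3(BJ)/def2-SVP, PBE0-D3(BJ)/def2-SVP//B3LYP-D3(BJ)/def2-SVP lowers the barrier, counted from the separated molecules, by 1.7 kcal/mol; both barriers are in electronic energy in the gas phase. For the second of these, set against B3LYP-D3(BJ)/def2-SVP, ωB97X-D/def2-SVP//B3LYP-D3(BJ)/def2-SVP raises the barrier, counted from the separated molecules, by 1.9 kcal/mol; both barriers are in electronic energy in the gas phase. The last single point keeps that functional and takes another basis set. Set against B3LYP-D3(BJ)/def2-SVP, ωB97X-D/def2-TZVP//B3LYP-D3(BJ)/def2-SVP raises the barrier, counted from the separated molecules, by 6.6 kcal/mol; both barriers are in electronic energy in the gas phase.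

What, then, are the barriers themselves, level by level? One set of structures, the saddle point and the minima on both sides as optimised at B3LYP-D3(BJ)/def2-SVP, gives a barrier in electronic energy above the separated molecules in the gas phase of 6.5 kcal/mol at B3LYP-D3(BJ)/def2-SVP, 7.3 kcal/mol at M06-2X/6-31G(d), 4.8 kcal/mol at PBE0-D3(BJ)/def2-SVP, 8.4 kcal/mol at ωB97X-D/def2-SVP and 13.1 kcal/mol at ωB97X-D/def2-TZVP.

The other end of the path remains: what energy separates the two reactants from the ring product? For the optimised structures the calculation arrives at a reaction energy that comes to -26.5 kcal/mol between the separate, relaxed molecules of the two sides, in electronic energy at B3LYP-D3(BJ)/def2-SVP in the gas phase. The first two single points give a reaction energy that comes to -36.7 kcal/mol between the separate, relaxed molecules of the two sides, in electronic energy at M06-2X/6-31G(d)//B3LYP-D3(BJ)/def2-SVP in the gas phase and a reaction energy that comes to -34.2 kcal/mol between the separate, relaxed molecules of the two sides, in electronic energy at PBE0-D3(BJ)/def2-SVP//B3LYP-D3(BJ)/def2-SVP in the gas phase. The remaining two give a reaction energy that comes to -33.9 kcal/mol between the separate, relaxed molecules of the two sides, in electronic energy at ωB97X-D/def2-SVP//B3LYP-D3(BJ)/def2-SVP in the gas phase and a reaction energy that comes to -27.3 kcal/mol between the separate, relaxed molecules of the two sides, in electronic energy at ωB97X-D/def2-TZVP//B3LYP-D3(BJ)/def2-SVP in the gas phase.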